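`C[Si](C)(C)Oc1ccc2[c:6]([C:3](=[O:5])[O-:1])[n:10][o:4][c:2]2c1`

Which groups sit on the reacting atoms? The reactant has a five-membered ring fused to a benzene ring, and that benzene ring also carries a trimethylsilyloxy group. In the five-membered ring, C6 bears the carboxylate group through C3 and is bonded to N10. N10 is bonded to O4, and O4 to C2 of the benzene ring. The formal negative charge stands on O1.

What does the step do to these atoms? The reaction as drawn is `C[Si](C)(C)Oc1ccc2[c:6]([C:3](=[O:5])[O-:1])[n:10][o:4][c:2]2c1>>C[Si](C)(C)Oc1ccc([C:6]#[N:10])[c:2]([O-:4])c1.[C:3](=[O:5])=[O:1]`.

As drawn, from left to right, this step is a Kemp decarboxylation, in which a 1,2-benzisoxazole-3-carboxylate loses carbon dioxide as the N-O bond breaks, drawn as one step.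

Two bonds break, C3-C6 and N10-O4. C3 leaves with O1 and O5 as carbon dioxide, C6 and N10 end up in the cyano group, and the formal negative charge ends up on O4.

How high is the saddle point between these two ends, and what does that height depend on? Unless something else is named, an energy here is an electronic energy at ωB97M-V/def2-TZVP on geometries from B3LYP-D3(BJ)/ma-def2-SVP (with p functions on hydrogen) in a conductor-like polarizable continuum model of acetonitrile and a barrier is counted from the reactant at its lowest located minimum; the geometries were optimised in that medium too. The calculation gives a barrier of 27.5 kcal/mol in electronic energy above the reactant at its lowest located minimum at ωB97M-V/def2-TZVP//B3LYP-D3(BJ)/ma-def2-SVP (with p functions on hydrogen) in a conductor-like polarizable continuum model of acetonitrile.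

What happens when the vibrations of the nuclei enter the count? Zero-point energy is the vibrational energy that a molecule retains even in its ground state. Adding it gives a barrier of 24.6 kcal/mol in electronic energy with zero-point energy above the reactant at its lowest located minimum at ωB97M-V/def2-TZVP//B3LYP-D3(BJ)/ma-def2-SVP (with p functions on hydrogen) in a conductor-like polarizable continuum model of acetonitrile. Enthalpy brings a barrier of 25.1 kcal/mol in enthalpy above the reactant at its lowest located minimum at ωB97M-V/def2-TZVP//B3LYP-D3(BJ)/ma-def2-SVP (with p functions on hydrogen) in a conductor-like polarizable continuum model of acetonitrile. Free energy comes next, with a barrier of 23.4 kcal/mol in free energy (harmonic, 1 atm) above the reactant at its lowest located minimum at ωB97M-V/def2-TZVP//B3LYP-D3(BJ)/ma-def2-SVP (with p functions on hydrogen) in a conductor-like polarizable continuum model of acetonitrile. The treatment of the low modes then gives a barrier of 23.8 kcal/mol in free energy (low modes after Grimme, 1 atm) above the reactant at its lowest located minimum at ωB97M-V/def2-TZVP//B3LYP-D3(BJ)/ma-def2-SVP (with p functions on hydrogen) in a conductor-like polarizable continuum model of acetonitrile.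

What does the other standard state give? The harmonic treatment comes to a barrier of 23.4 kcal/mol in free energy (harmonic, 1 M) above the reactant at its lowest located minimum at ωB97M-V/def2-TZVP//B3LYP-D3(BJ)/ma-def2-SVP (with p functions on hydrogen) in a conductor-like polarizable continuum model of acetonitrile. The low-mode treatment comes to a barrier of 23.8 kcal/mol in free energy (low modes after Grimme, 1 M) above the reactant at its lowest located minimum at ωB97M-V/def2-TZVP//B3LYP-D3(BJ)/ma-def2-SVP (with p functions on hydrogen) in a conductor-like polarizable continuum model of acetonitrile.

What do other levels give for the same saddle point? Level after level on the same structures (the saddle point and the minima on both sides, from B3LYP-D3(BJ)/ma-def2-SVP (with p functions on hydrogen)), the barrier in electronic energy above the reactant at its lowest located minimum in a conductor-like polarizable continuum model of acetonitrile reads 20.1 kcal/mol at B3LYP-D3(BJ)/ma-def2-SVP (with p functions on hydrogen), 24.2 kcal/mol at PBE0-D3(BJ)/def2-TZVP, 26.3 kcal/mol at ωB97X-D/def2-TZVP and 27.5 kcal/mol at ωB97M-V/def2-TZVP.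

Where does the step lead? The path ends with a -23.6 kcal/mol reaction energy in electronic energy between the minima at the two ends of the path at B3LYP-D3(BJ)/ma-def2-SVP (with p functions on hydrogen) in a conductor-like polarizable continuum model of acetonitrile. It also ends with a -25.6 kcal/mol reaction energy in electronic energy between the minima at the two ends of the path at ωB97M-V/def2-TZVP//B3LYP-D3(BJ)/ma-def2-SVP (with p functions on hydrogen) in a conductor-like polarizable continuum model of acetonitrile.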